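What could the forecaster see? The drawn structures, the bonds that change, the level and the medium. What could it not see? Any number of the calculation.

The reaction as drawn is `C=[C:6](C)[NH2:8].C[C:7](O)=[C:5](C)C>>C=[C:6](C)[C:7](C)(O)[C:5](C)(C)[NH2:8]`. Partner A is `C=[C:6](C)[NH2:8]`, which bears C6 and N8, and partner B is `C[C:5](C)=[C:7](C)O`, which bears C5 and C7. C7-C6 and C5-N8 are the new bonds, C6-N8 breaks, and C7-C5 drops to a single bond. C5, C6, C7 and N8 are the reacting atoms, and at the transition state they form a ring of four atoms.

What should this exchange cost? The forecaster pictured a single concerted event across the four centres. It reasoned that a carbon-nitrogen sigma bond and a carbon-carbon pi bond would have to stretch before the new bonds paid anything back. It judged that the amino group would leave a neutral carbon poorly. It expected the methyl groups on C5 to hinder the incoming nitrogen. The forecaster argued that the nitrogen lone pair would soften the cost a little by assisting its own departure. The forecaster concluded that these costs would fix the barrier.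

Where should the transition state sit? The forecaster reasoned that the overall drive would be limited, since the conjugation of both partners would be lost. It concluded that the transition state should be central.

How stretched should the bonds at nitrogen be? The forecaster pictured C6-N8 stretched at that point, and it expected C5-N8 to be slightly longer.

So how high is the climb? Energies are given in electronic energy at M06-2X/def2-TZVP//B3LYP-D3(BJ)/def2-SVP in the gas phase, unless something else is named, and a barrier is counted from the complex of the two partners. Each partner must change shape: the electronic distortion energy of partner B at B3LYP-D3(BJ)/def2-SVP in the gas phase, 29.9 kcal/mol, is smaller than that of partner A, 35.8 kcal/mol. Once reshaped, the two meet with an electronic interaction energy of -12.3 kcal/mol between the two distorted partners at the transition state at B3LYP-D3(BJ)/def2-SVP in the gas phase. The 35.8 kcal/mol of electronic energy to distort partner A, the 29.9 kcal/mol of electronic energy to distort partner B and the electronic interaction energy of -12.3 kcal/mol between them add up to the barrier of 53.4 kcal/mol in electronic energy above the separated molecules at B3LYP-D3(BJ)/def2-SVP in the gas phase. The climb that counts here comes out as a barrier in electronic energy above the complex of the two partners at M06-2X/def2-TZVP//B3LYP-D3(BJ)/def2-SVP in the gas phase that comes to 69.2 kcal/mol. The blind forecast of 43.0 kcal/mol for the barrier in electronic energy above the complex of the two partners at M06-2X/def2-TZVP//B3LYP-D3(BJ)/def2-SVP in the gas phase lies 26.2 kcal/mol under the calculated value.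

Next, the bonds at nitrogen. Partner A starts out with C6-N8 measuring 1.38 Å at the reactant end of the path, and the saddle point has C6-N8 measuring 1.50 Å at the transition state. The forecast of 2.00 Å for C6-N8 is 0.50 Å longer than the calculated value.

The optimised structure also has C5-N8 measuring 2.00 Å. The forecast of 2.10 Å for C5-N8 is 0.10 Å longer than the calculated value and counts as a hit.

What of the carbon framework? Its values are C7-C6 measuring 1.77 Å and then C7-C6 measuring 1.54 Å at the product end of the path.

What moves at the saddle point? The calculation finds a single imaginary frequency of 421i cm-1. Of the stretching of the three forming and breaking bonds in the imaginary mode, C5-N8 makes up 76%.

Bond orders are Wiberg bond orders in the IAO basis and charges are IAO charges, at B3LYP-D3(BJ)/def2-SVP. How far has each bond come? C7-C6 stands at 69% of its change in bond order at the transition state, while C5-N8 stands at 43% of its change in bond order. C6-N8 stands at 23% of its change in bond order. Along the path C6-N8 lags behind C7-C6, and along the path C5-N8 changes before C6-N8. The path runs in two stages through a single transition state, with no minimum between them. The computed structure has a synchronicity of 0.73 at the transition state. On average the three forming and breaking bonds stand at 45% of their change in bond order at the transition state. The blind forecast that the transition state would be central holds: this is a central transition state.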